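Two bonds have to change in `C/[N:8]=[C:4](\[S:3]C(F)(F)F)[C:1](C)=[C:6]=O>>C[N:8]=[C:4]=[C:1](C)[C:6](=O)[S:3]C(F)(F)F`: S3-C6 has to form and S3-C4 has to break. On the left, C4 carries the sulfur with its trifluoromethyl group, holds N8 by a double bond and is joined to C1. C1 carries a methyl group and a double bond to C6, and C6 has a double bond to oxygen. C4 and C6 are both neighbours of C1, so the sulfur travels between two carbons that are joined through C1 alone. On the right, S3 is bonded to C6, which is now a carbonyl carbon, and C4 stands between N8 and C1 with a double bond on each side. C4-C1 rises to a double bond, and C1-C6 drops to a single bond. The methyl groups and the trifluoromethyl group keep their neighbours throughout.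

The step drawn here, read from left to right, is a 1,3-shift that turns an imidoylketene into an oxoketenimine.

A synthetic chemist wants plain answers from this. How high is the climb for the sulfur on its way from C4 to C6? From which point on the energy curve is that climb counted? And how far does the number move when the same structures are treated at another level of theory?

What follows is electronic energy at ωB97M-V/def2-TZVP on geometries from B3LYP-D3(BJ)/def2-SVP in the gas phase wherever nothing else is named, with each barrier counted from the reactant at its lowest located minimum. In the calculation, this step faces a barrier of 17.5 kcal/mol in electronic energy above the reactant at its lowest located minimum at ωB97M-V/def2-TZVP//B3LYP-D3(BJ)/def2-SVP in the gas phase.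

The path that leaves the saddle point on the reactant side ends in a minimum, and that minimum is a starting point of its own. Here the step shows a barrier of 17.5 kcal/mol in electronic energy above the minimum at the reactant end of the path at ωB97M-V/def2-TZVP//B3LYP-D3(BJ)/def2-SVP in the gas phase.

Now keep the structures and change the level of theory. What becomes of the barrier? On the geometries optimised at B3LYP-D3(BJ)/def2-SVP, the saddle point's and those of the minima on both sides, the barrier in electronic energy above the reactant at its lowest located minimum in the gas phase comes to 11.8 kcal/mol at B3LYP-D3(BJ)/def2-SVP, 17.3 kcal/mol at M06-2X/def2-TZVP, 12.6 kcal/mol at PBE0-D3(BJ)/def2-TZVP, 16.2 kcal/mol at ωB97X-D/def2-TZVP and 17.5 kcal/mol at ωB97M-V/def2-TZVP.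

The natural yardstick is the level that produced the geometries. Measured against it, in electronic energy in the gas phase, the change from B3LYP-D3(BJ)/def2-SVP to M06-2X/def2-TZVP//B3LYP-D3(BJ)/def2-SVP raises the barrier, counted from the reactant at its lowest located minimum, by 5.5 kcal/mol. The next comparison runs the same way: in electronic energy in the gas phase, the change from B3LYP-D3(BJ)/def2-SVP to ωB97X-D/def2-TZVP//B3LYP-D3(BJ)/def2-SVP raises the barrier, counted from the reactant at its lowest located minimum, by 4.4 kcal/mol. The third comparison completes the set: in electronic energy in the gas phase, the change from B3LYP-D3(BJ)/def2-SVP to PBE0-D3(BJ)/def2-TZVP//B3LYP-D3(BJ)/def2-SVP moves the barrier, counted from the reactant at its lowest located minimum, by 0.8 kcal/mol, which counts as about the same.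

Where does the step lead?

The step has a reaction energy in electronic energy between the minima at the two ends of the path at B3LYP-D3(BJ)/def2-SVP in the gas phase that comes to 1.4 kcal/mol. The path shows a reaction energy in electronic energy between the minima at the two ends of the path at ωB97M-V/def2-TZVP//B3LYP-D3(BJ)/def2-SVP in the gas phase that comes to 2.5 kcal/mol.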